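`O=[S@@:8]1[CH2:4][C:5](c2ccccc2Cl)=[CH:9][CH2:3][O:1]1`

Question: what happens along the path on which this ring loses sulfur dioxide, where does the transition state lie, and how high is the barrier?

Two bonds have to be broken, C4-S8 and C3-O1, in the step `O=[S@@:8]1[CH2:4][C:5](c2ccccc2Cl)=[CH:9][CH2:3][O:1]1>>O=[S:8]=[O:1].Clc1ccccc1[C:5](=[CH2:4])[CH:9]=[CH2:3]`, and no bond has to be made between atoms that are unbonded in the reactant. The reactant is a six-membered ring made of O1, S8, C4, C5, C9 and C3. S8 carries a second oxygen outside the ring by a double bond, and C5 carries a phenyl ring with a chlorine next to the point of attachment. C5 and C9 share the double bond of the ring, while C4 and C3 are its two methylene carbons, C4 bound to S8 and C3 bound to O1. S8 and O1 are neighbours in the ring, so the two breaks cut it into two parts: one holds S8 with both oxygens, the other holds the chain C4, C5, C9, C3 with the aryl group on C5. Inside that chain the drawing changes too: C4-C5 rises to a double bond, C9-C3 rises to a double bond and C5-C9 drops to a single bond. In the other part, O1-S8 rises to a double bond.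

The step drawn here, read from left to right, is a retro-hetero-Diels-Alder loss of sulfur dioxide from a sultine to a diene.

For the energies, barriers are counted from the minimum at the reactant end of the path; unless something else is named they are given in electronic energy, in the gas phase, at B3LYP-D3(BJ)/def2-SVP. For the bonds, bond orders are Wiberg bond orders in the IAO basis and charges are IAO charges.

The bonds to watch are C4-S8 and C3-O1. 3% into the stretch of the path in which the bonds change, the electronic energy at B3LYP-D3(BJ)/def2-SVP in the gas phase stands at 2.4 kcal/mol above the minimum at the reactant end of the path; C4-S8 is 1.90 Å long (bond order 0.79), C3-O1 is 1.46 Å long (0.90).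

Where does the transition state lie? The transition state lies at 49% of the stretch of the path in which the bonds change.

How high is it? The calculation gives a barrier in electronic energy above the minimum at the reactant end of the path at B3LYP-D3(BJ)/def2-SVP in the gas phase that comes to 18.7 kcal/mol. Beside it stands a barrier in electronic energy above the minimum at the reactant end of the path at ωB97M-V/def2-TZVP//B3LYP-D3(BJ)/def2-SVP in the gas phase that comes to 23.5 kcal/mol.

How far have the two breaking bonds changed there? The two breaking bonds have made 57% of their change in bond order at the transition state, on average: by that measure (under 40% early, over 60% late) it is central; where it lies on the way, in per cent of the stretch, is another measure. The path runs in one stage.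

Back to C4-S8 and C3-O1. 49% into the stretch of the path in which the bonds change, the electronic energy at B3LYP-D3(BJ)/def2-SVP in the gas phase stands at 18.7 kcal/mol above the minimum at the reactant end of the path; C4-S8 is 2.22 Å long (bond order 0.44), C3-O1 is 2.00 Å long (0.38).

At 49% of that stretch the path is not yet at its end: the energy there lies 9.6 kcal/mol above the minimum at the product end of the path. The step has a reaction energy of 9.1 kcal/mol in electronic energy between the minima at the two ends of the path at B3LYP-D3(BJ)/def2-SVP in the gas phase.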